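Student: What happens, bond by bond, when this diazo compound meets this alkyne?

Tutor: Let us begin with what the drawing itself tells us, and take the groups atom by atom. The reaction is `Clc1ccc([CH:4]=[N+:3]=[N-:8])cc1.CC[C:7]#[CH:6]>>CC[C:7]1=[CH:6][C@H:4](c2ccc(Cl)cc2)[N:3]=[N:8]1`. In the diazo compound, C4 carries one hydrogen and a phenyl ring with a chlorine para to C4. C4 is bonded to N3, and N3 to the terminal nitrogen N8; N3 has the formal plus charge and N8 the formal minus charge. In the alkyne, C6 is the carbon with the hydrogen, and C7 is the carbon with the ethyl group.

Compare the two sides and you can name the two bonds that must form: C4-C6 and N8-C7. C4-N3 drops to a single bond, and C6-C7, drawn triple on the left, is drawn double on the right. The drawn product holds a five-membered ring. There C4 has four neighbours: N3, C6, the chlorophenyl ring and its hydrogen.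

The step drawn here, read from left to right, is a 1,3-dipolar cycloaddition of a diazo compound to an alkyne.

So much can be read from the drawing with a pencil. For the path itself we need the calculation, and two conventions come with it. Energies are given in electronic energy at B3LYP-D3(BJ)/def2-SVP in the gas phase and a barrier is counted from the complex of the two partners, unless something else is named. By bond order is meant the Wiberg bond order in the IAO basis, by charge the IAO charge.

How high is the pass that the two partners have to cross? The calculation gives an 18.7 kcal/mol barrier in electronic energy above the complex of the two partners at B3LYP-D3(BJ)/def2-SVP in the gas phase. Beside it stands a 20.8 kcal/mol barrier in electronic energy above the complex of the two partners at ωB97M-V/def2-TZVP//B3LYP-D3(BJ)/def2-SVP in the gas phase.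

That pass is the transition state. Where on the path does it stand? The transition state comes at 31% of the stretch of the path in which the bonds change. And how far have the bond changes come at that point? Judged by how far the bond changes have come at the transition state, 27% on average (under 40% early, over 60% late), the transition state is early; the per cent of the stretch says where it lies on the way, which is another measure. The path runs in one stage.

Now follow the reaction onward and watch the pairs C4 with C6 and N8 with C7. At 48% of the stretch of the path in which the bonds change, the electronic energy at B3LYP-D3(BJ)/def2-SVP in the gas phase is 13.8 kcal/mol above the complex of the two partners, with C4-C6 at 2.03 Å (bond order 0.56), N8-C7 at 2.14 Å (0.47).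

Stay with C4-C6 and N8-C7. At 98% of that stretch the energy is -32.7 kcal/mol, with C4-C6 at 1.55 Å (bond order 0.98), N8-C7 at 1.57 Å (0.97).

Mind you, the point at 98% of that stretch is not the path's end: its energy stands 11.4 kcal/mol above the minimum at the product end of the path. For the step as a whole, the calculation finds a reaction energy of -44.1 kcal/mol in electronic energy between the minima at the two ends of the path at B3LYP-D3(BJ)/def2-SVP in the gas phase.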